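What could the forecaster see, and what not? It saw the drawn structures, the list of bonds that change, and the question. It saw no length, no bond order and no energy. The whole step is `[NH:9]=[CH2:1].[H]/N=[C:7]1\C[CH:3]1[NH:2]C>>[H]/N=[C:7](\C/[CH:3]=[N:2]/C)[CH2:1][NH2:9]`. One reactant is `[CH2:1]=[NH:9]`, the other is `[H]/N=[C:7]1\C[CH:3]1[NH:2]C`, a three-membered carbon ring that bears an imine group on C7 and a methylamino group on C3. The product `[H]/N=[C:7](/[CH2:1][NH2:9])C/[CH:3]=[N:2]/C` is an open chain. Between the pictures C1-C7 forms and N9-H2 forms, while C7-C3 breaks and N2-H2 breaks. In the drawn structures C3-N2 rises to a double bond and C1-N9 drops to a single bond. At the saddle point the reacting atoms form a ring of six.

What has to be known before a barrier can be guessed? The forecaster reasoned that opening the small ring would release energy and that a new carbon-nitrogen double bond would replace the one consumed. It reasoned that the product should therefore sit below the reactants, and that the transition state should lie on the reactant side. The forecaster argued that the amino group on C3 and the imine group on C7 would prepare the ring bond for cleavage. It thought that C1 would suit attack by C7 and that N9 would suit taking up H2. The forecaster judged that cutting a carbon-carbon single bond while two molecules arrange themselves into a six-membered array would still cost energy, and it expected a barrier of middling height. The forecaster expected C7-C3 to be clearly stretched at the saddle point. It expected N2-H2 to be only slightly stretched, because it thought H2 would turn acidic only once iminium character had grown at N2. With the hydrogen expected to stay on N2, the forecaster concluded that the transition state would be early.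

The RGD1 data set gives the saddle point and the energies: electronic energies at B3LYP-D3/TZVP in the gas phase, each side as the set optimised it, each molecule on its own. Ours, on the set's geometries, are the bond orders (Wiberg, IAO basis) and the IAO charges, at B3LYP-D3(BJ)/def2-SVP. The set assigned the saddle point to this reaction with a trained classifier, and it reports no path followed from it at a DFT level.

How long is the ring bond at the saddle point? The optimised structure has C7-C3 at 1.94 Å at the transition state. On this ring bond, the forecast of 2.00 Å for C7-C3 is 0.06 Å longer than the calculated value and counts as a hit. What of the bond that holds H2 to its nitrogen? The same structure shows N2-H2 at 1.06 Å. The forecast of 1.08 Å for N2-H2 is 0.02 Å longer than the calculated value and counts as a hit. The two new contacts complete the six-membered array, with C1-C7 at 2.17 Å and N9-H2 at 1.75 Å.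

Lengths alone do not say what share of its change each bond has made. What do the bond orders add? For the two breaking bonds, the bond order of C7-C3 at the transition state, 0.41, is smaller than that of N2-H2, 0.73. For the two forming bonds, the bond order of N9-H2 at the transition state, 0.16, is smaller than that of C1-C7, 0.35. Expressed as shares, C7-C3 has made 58% of its change in bond order at the transition state, and N2-H2 has made 21% of its change in bond order. On the forming side, C1-C7 has made 37% of its change in bond order, and N9-H2 has made 18% of its change in bond order. The two bonds that only change their order stand at a bond order of 1.43 for C3-N2 and a bond order of 1.60 for C1-N9. How evenly are the changes spread? The analysis yields a synchronicity of 0.73 at the transition state. Over the whole set, the four forming and breaking bonds have made 34% of their change in bond order on average at the transition state. As to where the saddle point lies between the two sides, the blind forecast that the transition state would be early holds: the transition state is early.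

How do the two sides compare in energy? The calculation finds a reaction energy of -51.5 kcal/mol. The way back has a 79.5 kcal/mol reverse barrier above the product. That leaves the forward climb, which comes out as a barrier of 28.0 kcal/mol above the separate reactants. For that height, the blind forecast of 30.0 kcal/mol for the barrier lies 2.0 kcal/mol over the calculated value and counts as a hit. A second calculation, at the more reliable ωB97M-V/def2-TZVP//B3LYP-D3(BJ)/def2-SVP and with each molecule at its lowest located minimum, gives this step a forward barrier of 35.4 kcal/mol.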